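In the reaction `c1ccc(O[C@@H:9]([CH:5]=[CH2:8])[O:6][C:7]#[N:2])cc1>>c1ccc(O/[CH:9]=[CH:5]\[CH2:8][N:2]=[C:7]=[O:6])cc1`, C9 of the reactant bears four different substituents: one hydrogen, a phenoxy group, the vinyl group built from C5 and C8, and the cyanate oxygen O6. The step drawn here, read from left to right, is a [3,3]-sigmatropic rearrangement of an allylic cyanate or thiocyanate to an isocyanate or isothiocyanate. C9 thus carries two oxygen atoms and is the stereocentre of the reactant, drawn with a defined configuration. Next to it stands C5, which bears one hydrogen and is double-bonded to the terminal methylene carbon C8. On the other side, O6 links C9 to C7, and C7 is triple-bonded to the terminal nitrogen N2. The reacting atoms therefore run as an unbroken chain from N2 through C7, O6, C9 and C5 to C8. The phenoxy group stands outside this chain, and its bond to C9 stays in place on both sides of the arrow. One bond forms, N2-C8, which joins the two ends of the chain, and one bond breaks, O6-C9. At the saddle point the reacting atoms form a ring of six atoms. The other four bonds of the chain change their order: C7-O6 rises to a double bond, C9-C5 rises to a double bond, C5-C8 drops to a single bond, and N2-C7 drops from a triple to a double bond. The product `[O:6]=[C:7]=[N:2][CH2:8]/[CH:5]=[CH:9]\Oc1ccccc1` carries a new isocyanate group on the methylene carbon C8. C9 is no longer a stereocentre: it bears one hydrogen and the phenoxy group on the new double bond to C5, with the phenoxy oxygen and C8 drawn cis across that bond. The geometries come from B3LYP-D3(BJ)/def2-SVP; the barriers, electronic energies in the gas phase, count from the reactant at its lowest located minimum. From B3LYP-D3(BJ)/def2-SVP to B3LYP-D3(BJ)/def2-TZVP this step's barrier goes from 9.9 kcal/mol to 7.5 kcal/mol: by -2.4 kcal/mol. The class's own record, 165 steps computed alike: a median move of -2.1 kcal/mol, eight of ten from -2.6 kcal/mol to -0.8 kcal/mol: this step lies inside that span. What to allow for on a next step of this class computed alike: 1.3 kcal/mol around the barrier at B3LYP-D3(BJ)/def2-SVP with the class's median added, as in eight of ten or more of these steps. Held against this step: the sum, 7.8 kcal/mol, lies 0.3 kcal/mol from the barrier at B3LYP-D3(BJ)/def2-TZVP, 7.5 kcal/mol: inside the allowance.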